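The forecaster's first thought on seeing the structures was to look for the two units that would meet. You have the same drawing in front of you: `F/[CH:8]=[CH:6]/CCC/[CH:5]=[CH:2]/[C:1](Cl)=[CH2:9]>>F[C@H:8]1[CH2:9][C:1](Cl)=[CH:2][C@H:5]2CCC[C@@H:6]21`. The step drawn here, read from left to right, is an intramolecular Diels-Alder reaction.

What can you read off the drawing? C9, C1, C2 and C5 make up a run of four carbons with two double bonds, and the chlorine is on C1. C8 carries the fluorine and is double-bonded to C6. A chain of three carbons ties C5 to C6. Two bonds form, C9-C8 and C5-C6, and C1-C2 rises to a double bond. C9-C1, C2-C5 and C8-C6 each drop to a single bond. The product has a six-membered ring fused to a five-membered ring, and on this path the ring fusion is trans.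

How high should the barrier be? The forecaster reasoned that neither partner was strongly activated. It thought the lone fluorine would withdraw inductively and would lower the orbitals of the alkene less than a carbonyl group would. It judged the chlorine to be only mildly polarizing. The forecaster reasoned that the tether would have to bring the two ends together. The forecaster thought that being intramolecular would offset part of the cost in entropy, and it thought that bending a short tether into a trans-fused shape would add part of that cost back. The forecaster concluded that the barrier should be that of a largely unactivated pair.

And the new bonds? The forecaster expected C5-C6 to be the shorter of the two at the saddle point, since the tether would hold it close and it would involve the carbon without the fluorine. It expected C9-C8 to be the longer one, formed between the diene end next to the chlorine and the fluorinated carbon.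

Where on the path should the saddle point stand? The forecaster reasoned that both bonds would still be long and that the ring would still be unformed. It concluded that the transition state would be central.

Now you can turn to the calculation. What follows is free energy (harmonic, 1 M) at ωB97M-V/def2-TZVP on geometries from B3LYP-D3(BJ)/def2-SVP in the gas phase, with each barrier counted from the minimum at the reactant end of the path, wherever nothing else is named. How high is the climb? The calculation gives a barrier that comes to 31.2 kcal/mol above the minimum at the reactant end of the path, in free energy (harmonic, 1 M) at ωB97M-V/def2-TZVP//B3LYP-D3(BJ)/def2-SVP in the gas phase. The blind forecast of 30.0 kcal/mol for the barrier in free energy (harmonic, 1 M) above the minimum at the reactant end of the path at ωB97M-V/def2-TZVP//B3LYP-D3(BJ)/def2-SVP in the gas phase came out 1.2 kcal/mol too low, which counts as a hit. For the whole step, the computed figure is a reaction energy that comes to -35.6 kcal/mol between the minima at the two ends of the path, in free energy (harmonic, 1 M) at ωB97M-V/def2-TZVP//B3LYP-D3(BJ)/def2-SVP in the gas phase.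

Take the new bonds one at a time. The optimised saddle point has C9-C8 at 2.25 Å at the transition state. The forecast of 2.40 Å for C9-C8 came out 0.15 Å too long, which counts as a hit. The same structure has C5-C6 at 2.23 Å. The forecast of 2.22 Å for C5-C6 came out 0.01 Å too short, which counts as a hit. For comparison, the finished ring has C9-C8 at 1.53 Å at the product end of the path and C5-C6 at 1.53 Å.

How far have the bonds come, then? By bond order is meant the Wiberg bond order in the IAO basis, by charge the IAO charge, at B3LYP-D3(BJ)/def2-SVP. The saddle point shows C9-C8 with a bond order of 0.36 at the transition state and C5-C6 with a bond order of 0.33. The old double bonds of the drawing stand at C9-C1 with a bond order of 1.49, C2-C5 with a bond order of 1.49 and C8-C6 with a bond order of 1.49. The remaining bond to watch is C1-C2 with a bond order of 1.34. Put as progress, C9-C8 stands at 36% of its change in bond order, and C5-C6 stands at 34% of its change in bond order. At the transition state, C9-C8 and C5-C6 are about equally far along. Over the whole route, along the path the bonds change in one stage. On average the two forming bonds stand at 35% of their change in bond order at the transition state. The blind forecast that the transition state would be central does not hold: the saddle point is early.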